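The reaction `CC[O-:7].CO[CH2:2][Br:6]>>CC[O:7][CH2:2]OC.[Br-:6]` brings an anion and a neutral bromide together. In `CC[O-:7]` the oxygen O7 carries the formal negative charge and is bonded to an ethyl group. In `CO[CH2:2][Br:6]` the carbon C2 is a methylene carbon that bears two hydrogens, the bromine Br6 and the oxygen of a methoxy group. The products are `CC[O:7][CH2:2]OC`, in which C2 stands between two oxygen atoms, and the free anion `[Br-:6]`. Two bonds change: O7-C2 forms, and C2-Br6 breaks. The formal charge passes from O7 to Br6.

What the drawing leaves open is the height of the saddle point. How high does it stand when the two reactants are taken apart from one another as the zero? Does the number stay put when the same geometries are evaluated by other functionals and another basis set? How much does the surrounding medium contribute to it?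

A convention is needed at this point: unless something else is named, an energy here is an electronic energy at ωB97M-V/def2-TZVP on geometries from B3LYP-D3(BJ)/ma-def2-SVP (with p functions on hydrogen) in a conductor-like polarizable continuum model of acetonitrile, and a barrier is counted from the separated molecules; the geometries were optimised in that medium too. For the substitution at C2 the computed result is a barrier in electronic energy above the separated molecules at ωB97M-V/def2-TZVP//B3LYP-D3(BJ)/ma-def2-SVP (with p functions on hydrogen) in a conductor-like polarizable continuum model of acetonitrile that comes to -1.8 kcal/mol. The sign belongs to the chosen zero, the separated anion and bromide.

The geometries can be kept and only the energy evaluation exchanged. Set side by side, on the geometries optimised at B3LYP-D3(BJ)/ma-def2-SVP (with p functions on hydrogen), the saddle point's and those of the minima on both sides, the barrier in electronic energy above the separated molecules in a conductor-like polarizable continuum model of acetonitrile comes to -1.5 kcal/mol at B3LYP-D3(BJ)/ma-def2-SVP (with p functions on hydrogen), -3.2 kcal/mol at B3LYP-D3(BJ)/def2-TZVP, -1.8 kcal/mol at PBE0-D3(BJ)/def2-TZVP and -1.8 kcal/mol at ωB97M-V/def2-TZVP.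

The remaining variable is the medium, again with the structures held as they are. In the calculation, going from the gas phase to a conductor-like polarizable continuum model of dichloromethane at B3LYP-D3(BJ)/ma-def2-SVP (with p functions on hydrogen), both on the geometries optimised in a conductor-like polarizable continuum model of acetonitrile, in electronic energy, raises the barrier, counted from the separated molecules, by 16.9 kcal/mol. For the medium of the geometries themselves, going from the gas phase to a conductor-like polarizable continuum model of acetonitrile at B3LYP-D3(BJ)/ma-def2-SVP (with p functions on hydrogen), both on the geometries optimised in a conductor-like polarizable continuum model of acetonitrile, in electronic energy, raises the barrier, counted from the separated molecules, by 18.7 kcal/mol. With the third continuum, going from the gas phase to a conductor-like polarizable continuum model of water at B3LYP-D3(BJ)/ma-def2-SVP (with p functions on hydrogen), both on the geometries optimised in a conductor-like polarizable continuum model of acetonitrile, in electronic energy, raises the barrier, counted from the separated molecules, by 19.0 kcal/mol.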